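`CC(=O)c1ccc([C:2]2=[CH:4][O:5][C:7]2(C)C)cc1>>CC(=O)c1ccc([C:2]([CH:4]=[O:5])=[C:7](C)C)cc1`

`C[C:7]1(C)[O:5][CH:4]=[C:2]1C(=O)C(F)(F)F>>C[C:7](C)=[C:2](C(=O)C(F)(F)F)[CH:4]=[O:5]`

As drawn, from left to right, either reaction is a four-electron ring opening of a 2H-oxete.

The single change between the two structures is the group on C2. In the 4-acetylphenyl member that group is a benzene ring, joined to C2 through one ring carbon and carrying an acetyl group at the opposite ring position; in the trifluoroacetyl member it is a ketone carbonyl, whose carbon is joined to C2 and bears a trifluoromethyl group. The rest of the two reactants is identical. Each reactant contains a four-membered ring of three carbons and one oxygen, with one double bond in the ring. Around that ring the atoms run C2, C4, O5, C7: C2 and C4 share the double bond, C4 carries a hydrogen, O5 links C4 to C7, and C7 carries two methyl groups and closes the ring to C2. In both reactions O5-C7 breaks and the ring opens. Along the remaining chain, O5-C4 rises to a double bond, C2-C7 rises to a double bond, and C4-C2 drops to a single bond. The changed group therefore stands on C2, an atom shared by two bonds that change order and next to C7, one end of the breaking bond. Each product is an open-chain aldehyde: C4 and O5 make up the aldehyde group on C2, and C2 is double-bonded to C7, which keeps its two methyl groups.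

The zero of both barriers is the reactant at its lowest located minimum; the barriers are given in electronic energy, all of them at B3LYP-D3(BJ)/def2-SVP; gaps of 1.0 kcal/mol or less are left uncalled; the geometries come from the gas phase for both media. The barriers in the gas phase are 23.9 kcal/mol for the 4-acetylphenyl member and 18.9 kcal/mol for the trifluoroacetyl member, a gap of 5.0 kcal/mol with the trifluoroacetyl member as the lower. The 4-acetylphenyl member comes to a barrier of 22.7 kcal/mol in a conductor-like polarizable continuum model of toluene, the trifluoroacetyl member to one of 17.6 kcal/mol; between the two lies a gap of 5.1 kcal/mol, the trifluoroacetyl member being the lower. The barriers move by -1.2 kcal/mol for the 4-acetylphenyl member and by -1.3 kcal/mol for the trifluoroacetyl member between the gas phase and the conductor-like model of toluene; the gap, the trifluoroacetyl member's barrier less the 4-acetylphenyl member's, goes from -5.0 kcal/mol to -5.1 kcal/mol: a move of 0.1 kcal/mol. For the 368 pairs counted in this class, which 264 reactions make up, by size, the median move is 1.0 kcal/mol for a barrier and 0.2 kcal/mol for a gap, and eight gaps of ten move by 0.5 kcal/mol or less; among the 296 pairs with a called gap in the gas phase the order is the same in the conductor-like model of toluene for 289, the other way round for none and too close to call for 7; the count takes in this pair too. For a further pair of this class, the gap in the gas phase carries over to the conductor-like model of toluene as it is, within 0.5 kcal/mol in eight cases of ten; a single barrier is another matter: its median move, 1.0 kcal/mol, is at least twice the gap's, 0.2 kcal/mol; how true the continuum model is lies outside these numbers. This pair's gap moves by 0.1 kcal/mol, within the allowance of 0.5 kcal/mol; the pair's order holds: the trifluoroacetyl member has the lower barrier in the gas phase and in the conductor-like model of toluene.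

How often such an estimate holds was counted on some computed cases of the class; for further cases it may hold less often.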